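Student: Which bonds change when this open chain closes to a ring, and how far does its barrier move between two kinds of calculation?

Tutor: Let us begin with what is drawn, and with the groups that stand on or next to the reacting atoms in `C[C:1](=[O:2])[N-:3][N+:5]#[C:6]c1ccc([N+](=O)[O-])cc1>>C[c:1]1[o:2][c:6](-c2ccc([N+](=O)[O-])cc2)[n:5][n:3]1`. As drawn, from left to right, this step is a ring closure of an N-acyl nitrile imine to a 1,3,4-oxadiazole.

The reactant is one molecule, and the reacting part of it is a chain of five atoms: O2, C1, N3, N5, C6. Read along it. O2 is double-bonded to C1, and C1 carries a methyl group and a single bond to N3. N3 bears a formal negative charge and has a single bond to N5. N5 bears a formal positive charge and has a triple bond to C6. C6 carries a phenyl ring with a nitro group in the para position. That nitro group has formal charges of its own, and they stay as drawn on both sides of the reaction.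

The two ends of the chain are O2 and C6, and one new bond joins them: C6-O2 forms. Nothing in the drawing breaks. Write the product with its double bonds placed, and three bonds are seen to change order. C1-O2 drops to a single bond, N3-C1 rises to a double bond, and C6-N5 drops from triple to double. N3 and N5 stay joined to each other.

What is new in the product is a five-membered ring of one oxygen, two nitrogens and two carbons. The formal charges on N3 and N5 are gone from it. C1 keeps its methyl group and C6 keeps its para-nitrophenyl group, and each is now a ring carbon between O2 and a ring nitrogen.

Both barriers are electronic energies in the gas phase, counted from the reactant at its lowest located minimum, on geometries from B3LYP-D3(BJ)/def2-SVP. This step's barrier reads 5.8 kcal/mol at B3LYP-D3(BJ)/def2-SVP and 5.6 kcal/mol at B3LYP-D3(BJ)/def2-TZVP, a move by -0.2 kcal/mol. That move has a median of -0.2 kcal/mol in its class (97 steps computed alike) and runs from -0.9 kcal/mol to -0.1 kcal/mol in eight of ten: this step lies inside that span. Between B3LYP-D3(BJ)/def2-SVP and B3LYP-D3(BJ)/def2-TZVP the class's median move is small, -0.2 kcal/mol: on a next step of this class computed alike it is the allowance that counts: 0.7 kcal/mol around the barrier at B3LYP-D3(BJ)/def2-SVP with the median added, as in eight of ten or more of these steps. For this step too the sum came within the allowance: 5.6 kcal/mol, 0.0 kcal/mol from its barrier at B3LYP-D3(BJ)/def2-TZVP; with nothing added the two barriers lie 0.2 kcal/mol apart; this step is one of the 97 steps counted.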